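I start with the drawing. The hydroxy member runs `CC(C[CH:9](C)C)[C:2](O)=[O:7]>>CC1C[C:9](C)(C)[C:2]1(O)[OH:7]`. C2 carries O7 as a carbonyl oxygen, a hydroxy group and the chain. C9 carries two methyl groups and H9. The hydrogen member starts from `C[CH:9](C)CC(C)[CH:2]=[O:7]` and ends at `CC1C[C:9](C)(C)[CH:2]1[OH:7]`. I see a hydrogen on C2 in place of the hydroxy group, and I see nothing else changed. The varied group sits directly on C2, an atom that gains a bond. I write down the bonds. C9-C2 forms. O7-H9 forms. C9-H9 breaks. C2-O7 drops to a single bond. A four-membered carbon ring closes in the product. At the transition state the reacting atoms form a ring of four atoms.

The forecaster reasoned that a hydrogen on C2 would leave that carbon open and strongly electrophilic. The forecaster expected the hydroxy group to donate into the carbonyl and to stabilize the reactant. That donation should be lost in the product. The forecaster reasoned that O7 would be a less willing acceptor of H9. The hydroxy member should also end in a poorer product, and the transition state should partly reflect that. The forecaster concluded that the hydrogen member would have the lower barrier, and it judged that this penalty would fix the size of the gap.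

For the energies, the level is ωB97M-V/def2-TZVP//B3LYP-D3(BJ)/def2-SVP in the gas phase and the energies are given in electronic energy, unless something else is named; a barrier is counted from the minimum at the reactant end of the path. The blind forecast that the hydrogen member would have the lower barrier holds: the barrier in electronic energy above the minimum at the reactant end of the path at ωB97M-V/def2-TZVP//B3LYP-D3(BJ)/def2-SVP in the gas phase for the hydrogen member, 85.6 kcal/mol, is lower than that for the hydroxy member, 91.4 kcal/mol. On the size of the gap, the blind forecast of 9.0 kcal/mol for the gap by which the hydrogen member would lie below the other, both barriers taken in electronic energy above the minimum at the reactant end of the path at ωB97M-V/def2-TZVP//B3LYP-D3(BJ)/def2-SVP in the gas phase, came out 3.2 kcal/mol too large. I want the difference itself. In the calculation, the barrier in electronic energy above the minimum at the reactant end of the path at ωB97M-V/def2-TZVP//B3LYP-D3(BJ)/def2-SVP in the gas phase of the hydroxy member lies 5.8 kcal/mol above that of the hydrogen member.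

I turn to the two transition states, bond by bond. The bond orders are of Wiberg's kind, in the IAO basis, at B3LYP-D3(BJ)/def2-SVP. I begin at the changed atom and take C9-C2. The share of its change in bond order that C9-C2 has made at the transition state of the hydroxy member, 43%, is smaller than that at the transition state of the hydrogen member, 49%. The oxygen on that same carbon is my next stop. The share of its change in bond order that O7-H9 has made at the transition state of the hydrogen member, 30%, is smaller than that at the transition state of the hydroxy member, 40%. C9-H9 is the bond I have left, and I check it with the mean of all three. The two members are about the same in the mean share of their change in bond order that the three forming and breaking bonds have made, the share of its change in bond order that C9-H9 has made and the synchronicity, all at the transition state.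

Now I read each member on its own. Within the hydrogen member, C9-H9 is further along than C9-C2 at the transition state of the hydrogen member, and at the transition state of the hydrogen member, O7-H9 is less advanced than C9-H9. I ask the same of the hydroxy member. C9-H9 is further along than C9-C2 at the transition state of the hydroxy member. I also compare its two forming bonds: at the transition state of the hydroxy member, C9-C2 and O7-H9 are about equally far along. Where on the path do these saddle points sit? The transition state is central in both members. Then I look at where the step ends. The reaction energy in electronic energy between the minima at the two ends of the path at ωB97M-V/def2-TZVP//B3LYP-D3(BJ)/def2-SVP in the gas phase for the hydrogen member, 9.1 kcal/mol, is lower than that for the hydroxy member, 27.0 kcal/mol.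

Does the change made by O7-H9 at the transition state go along with the barrier here?

In this pair the lower barrier in electronic energy above the minimum at the reactant end of the path at ωB97M-V/def2-TZVP//B3LYP-D3(BJ)/def2-SVP in the gas phase goes with the smaller share of its change in bond order that O7-H9 has made at the transition state.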